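The bonds to be made and broken are read from `[H]/[N:6]=[CH:1]\[C:2](=O)[C:4](C)(C)[CH3:9]>>C[C:4](C)=[CH2:9].O=[C:2]=[CH:1][NH2:6]`: N6-H9 forms, while C9-H9 and C4-C2 break. Its class: steps of two public data sets, computed anew, in which bonds between the same elements form, break and change their order in the same pattern. The reactant `[H]/[N:6]=[CH:1]\[C:2](=O)[C:4](C)(C)[CH3:9]` is an open-chain molecule with no formal charges and no ring as drawn. Its centre is the ketone carbon C2, which bears the carbonyl oxygen and is bonded on one side to C1 and on the other to C4. C1 is an imine carbon: it carries one hydrogen and a double bond to N6, and N6 carries one hydrogen of its own. C4 is the central carbon of a tert-butyl group. It bears three methyl groups, and C9 is the carbon of one of them, with H9 among its three hydrogens. The two other methyl groups on C4 take no part in the bond changes. The chain C9, C4, C2, C1, N6 links the carbon that gives up H9 to the nitrogen that receives it, and every bond of that chain changes in this one step. At the saddle point the reacting atoms form a ring of six atoms: N6, C1, C2, C4, C9 and H9. Two molecules result. In `[CH2:9]=[C:4](C)C`, isobutene, C4-C9 rises to a double bond, and C4 bears the two remaining methyl groups. In `[NH2:6][CH:1]=[C:2]=O`, an aminoketene, C2-C1 rises to a double bond and C1-N6 drops to a single bond; C2 is left with C1 and the oxygen, C1 keeps its hydrogen, and N6 now bears two hydrogens. Counted from the minimum at the reactant end of the path: electronic energies, gas phase, geometries from B3LYP-D3(BJ)/def2-SVP throughout. The barrier of this step: 56.3 kcal/mol at B3LYP/def2-SVP; 55.9 kcal/mol at B3LYP-D3(BJ)/def2-SVP; the move, -0.4 kcal/mol. Over 41 steps of the class, computed alike, that change has a median of -0.8 kcal/mol; its middle eight tenths run from -1.3 kcal/mol to -0.3 kcal/mol: this step lies inside that span. The barrier at B3LYP/def2-SVP with the class's median added came within 0.5 kcal/mol of the barrier at B3LYP-D3(BJ)/def2-SVP in eight of ten or more of these steps: allow for as much on a next step of the class. This step's own sum, 55.5 kcal/mol, misses its barrier at B3LYP-D3(BJ)/def2-SVP by 0.4 kcal/mol: within the allowance; without the median added the miss is 0.4 kcal/mol; this step is one of the 41 steps counted. B3LYP-D3(BJ)/def2-SVP puts this step's barrier too low: on the same geometries ωB97M-V/def2-TZVP gives 65.2 kcal/mol.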